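I start with what sits on the reacting atoms in `CC(=O)[CH:2]=[N+:5]=[N-:6].C[Si](C)(C)OC[C:4]#[CH:9]>>CC(=O)[C@H:2]1[N:5]=[N:6][C:4](CO[Si](C)(C)C)=[CH:9]1`. C2 carries an acetyl group and one hydrogen. C4 carries a silyloxymethyl group. C9 carries one hydrogen and nothing else. N5 and N6 carry no substituent. Now the bonds. C2-C9 forms and N6-C4 forms, so a ring of five atoms closes. C2-N5 drops to a single bond, and C4-C9 drops from a triple to a double bond. That gives me two new bonds to think about.

The step drawn here, read from left to right, is a 1,3-dipolar cycloaddition of a diazo compound to an alkyne.

Before any number, I take up the forecaster's reasoning. The forecaster reasoned that the acetyl group would draw electron density from the dipole. That should make the dipole a poorer partner for an alkyne with only mild activation from the silyloxymethyl group. That should also push the barrier above that of an unsubstituted diazo compound. For the overall energy, the forecaster reasoned that two new bonds should outweigh the pi bonding lost. It expected the lost conjugation of the acetyl group to trim that gain.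

I need a convention now, and I fix it here. Unless the sentence names something else, read every energy as electronic energy at ωB97M-V/def2-TZVP on geometries from B3LYP-D3(BJ)/def2-SVP in the gas phase and every barrier as measured from the separated molecules.

So I go to the climb itself. The calculation gives a 16.3 kcal/mol barrier in electronic energy above the separated molecules at ωB97M-V/def2-TZVP//B3LYP-D3(BJ)/def2-SVP in the gas phase. The blind forecast of 20.0 kcal/mol for the barrier in electronic energy above the separated molecules at ωB97M-V/def2-TZVP//B3LYP-D3(BJ)/def2-SVP in the gas phase was 3.7 kcal/mol too high.

That is the bare figure, and I move on from it one kind of energy at a time. I bring in zero-point energy and get a 17.1 kcal/mol barrier in electronic energy with zero-point energy above the separated molecules at ωB97M-V/def2-TZVP//B3LYP-D3(BJ)/def2-SVP in the gas phase.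

The enthalpy of activation is the heat content of the saddle point minus that of the separated molecules, with vibrational and thermal terms included. For this kind of energy I find a 16.7 kcal/mol barrier in enthalpy above the separated molecules at ωB97M-V/def2-TZVP//B3LYP-D3(BJ)/def2-SVP in the gas phase.

Free energy is my next stop, and I arrive at a 29.8 kcal/mol barrier in free energy (harmonic, 1 atm) above the separated molecules at ωB97M-V/def2-TZVP//B3LYP-D3(BJ)/def2-SVP in the gas phase. Now I treat the low modes, and I land on a 30.8 kcal/mol barrier in free energy (low modes after Grimme, 1 atm) above the separated molecules at ωB97M-V/def2-TZVP//B3LYP-D3(BJ)/def2-SVP in the gas phase. The standard state comes last. I note a 27.9 kcal/mol barrier in free energy (harmonic, 1 M) above the separated molecules at ωB97M-V/def2-TZVP//B3LYP-D3(BJ)/def2-SVP in the gas phase. Its partner with the low modes treated is a 28.9 kcal/mol barrier in free energy (low modes after Grimme, 1 M) above the separated molecules at ωB97M-V/def2-TZVP//B3LYP-D3(BJ)/def2-SVP in the gas phase.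

That finishes the kinds of energy, so I turn to the level of theory. Keeping the structures of the saddle point and of the minima on both sides as B3LYP-D3(BJ)/def2-SVP gave them, the barrier in electronic energy above the separated molecules in the gas phase is 12.6 kcal/mol at B3LYP-D3(BJ)/def2-SVP, 10.9 kcal/mol at B3LYP-D3(BJ)/6-31G(d), 11.7 kcal/mol at PBE0-D3(BJ)/def2-SVP, 13.9 kcal/mol at PBE0-D3(BJ)/def2-TZVP and 16.3 kcal/mol at ωB97M-V/def2-TZVP.

I take the shifts one at a time. In electronic energy in the gas phase, the change from B3LYP-D3(BJ)/def2-SVP to B3LYP-D3(BJ)/6-31G(d)//B3LYP-D3(BJ)/def2-SVP lowers the barrier, counted from the separated molecules, by 1.7 kcal/mol. In electronic energy in the gas phase, the change from B3LYP-D3(BJ)/def2-SVP to PBE0-D3(BJ)/def2-SVP//B3LYP-D3(BJ)/def2-SVP moves the barrier, counted from the separated molecules, by 0.9 kcal/mol: the two values count as about the same. In electronic energy in the gas phase, the change from B3LYP-D3(BJ)/def2-SVP to PBE0-D3(BJ)/def2-TZVP//B3LYP-D3(BJ)/def2-SVP raises the barrier, counted from the separated molecules, by 1.3 kcal/mol.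

That leaves where the step leads. I start with a reaction energy that comes to -42.1 kcal/mol in electronic energy between the minima at the two ends of the path at B3LYP-D3(BJ)/def2-SVP in the gas phase. I then note a reaction energy that comes to -46.0 kcal/mol in electronic energy between the minima at the two ends of the path at ωB97M-V/def2-TZVP//B3LYP-D3(BJ)/def2-SVP in the gas phase. The separate molecules give a reaction energy that comes to -50.8 kcal/mol in electronic energy between the separate, relaxed molecules of the two sides at ωB97M-V/def2-TZVP//B3LYP-D3(BJ)/def2-SVP in the gas phase. The blind forecast of -38.0 kcal/mol for the reaction energy in electronic energy between the separate, relaxed molecules of the two sides at ωB97M-V/def2-TZVP//B3LYP-D3(BJ)/def2-SVP in the gas phase was 12.8 kcal/mol too high.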